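Notes for later. The forecaster could see the drawn structures and the list of bonds that change, and it could see no computed number. Energies and lengths were hidden from it. I write its reasoning down here, and the numbers come behind it.

The reaction as drawn: `c1([nH]c(c([c:1](c1)[O-:9])-c1ccc(OC)cc1)=O)CC(C)C.[CH3:5][Cl:3]>>c1[c:1](c(c(=O)[nH]c1CC(C)C)-c1ccc(cc1)OC)[O:9][CH3:5].[Cl-:3]`

The step is a displacement of halide from an alkyl halide by an aryloxide.

Reading the drawing: the substrate is built on a six-membered ring holding one nitrogen, which bears a hydrogen and sits next to a ring carbonyl. An isobutyl group stands on the other ring carbon next to that nitrogen. A methoxyphenyl group stands on the ring carbon between the carbonyl carbon and C1. O9 stands on C1 and carries the formal negative charge. In the chloromethane, C5 is the methyl carbon, bonded to Cl3. O9-C5 forms and C5-Cl3 breaks, and Cl3 ends up as chloride.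

The forecaster reasoned that the negative charge was spread through the ring onto the carbonyl oxygen. It concluded that O9 would be a weak nucleophile. The forecaster argued that the charge would have to concentrate on O9 and then move onto chloride. It thought that this cost would give a real barrier. The forecaster assumed a small free-energy correction for the transition state. It reasoned that a weak nucleophile would mean a clearly stretched C5-Cl3 and an O9-C5 distance well above its final length.

Now the calculation, energy first. Behind both geometries and energies stands OrbMol v2, a neural network potential. For what comes next, gas-phase free energy (1 atm, 298 K, low modes treated after Grimme) is meant, measured from the partners' complex, if nothing else is said. The climb comes out as a barrier of 20.4 kcal/mol. The blind forecast of 21.0 kcal/mol for the barrier ended up 0.6 kcal/mol too high. A single starting conformer underlies the barrier.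

Then the bonds. GFN2-xTB supplied both the charges and the Wiberg bond orders. Bond by bond, the computation finds O9-C5 with a bond order of 0.40 at the saddle, C5-Cl3 with a bond order of 0.49 and C1-O9 with a bond order of 1.36.

The oxygen side comes next, with an O9-C5 separation of 1.43 Å at the path's product end and O9-C5 measuring 1.98 Å in the transition structure. The guess of 1.97 Å for O9-C5 turned out 0.01 Å too short.

On the chlorine side, the optimised structures have a C5-Cl3 length of 1.80 Å in the path's first minimum and C5-Cl3 measuring 2.25 Å in the transition structure. The guess of 2.13 Å for C5-Cl3 lay 0.12 Å too short. The potential approximates ωB97M-V in def2-TZVPD.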